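The forecaster thought the chlorine-bearing ring poorly activated. I write the step down at once: `c1c2nc(n(C)c2[c:3](cc1)[Cl:1])C1[C@H](n2nccc2NC=1C)c1ccc(c(Cl)c1)Cl.n1[n-:4]ccc1>>c1(Cl)c(cc(cc1)[C@H]1n2c(ccn2)NC(=C1c1nc2c(n1C)[c:3](-[n:4]1nccc1)ccc2)C)Cl.[Cl-:1]`. As drawn, the step is an attack of an anionic nucleophile on an aromatic carbon that carries a halogen. I fix what the drawing demands. N4 bears the formal charge of the pyrazolide, and C3 bears Cl1. C3-N4 forms. C3-Cl1 breaks.

Now the reasoning, one link at a time. The forecaster reasoned that the neighbouring methylated nitrogen would donate electron density to the ring. The forecaster reasoned that the imine-type nitrogen could accept little negative charge from this position. The forecaster inferred that an addition intermediate would find no support, with no nitro or cyano group present. It expected chloride to leave in the same step as the attack. Next, the nucleophile. The forecaster judged the pyrazolide mild, its charge spread over two nitrogens and its ring. The forecaster assumed that the anion would first bind to polarised hydrogens of the substrate. That binding would have to be given up near C3, and the barrier should climb with that loss. The forecaster concluded that all of this would make the barrier high.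

Then the transition state. A weak nucleophile and a ring poor at holding charge should give an advanced structure, the forecaster argued. The forecaster expected C3-N4 to be clearly longer than a finished bond. The forecaster expected C3-Cl1 to be well stretched beyond its length in the substrate.

I commit to those guesses and turn to the numbers. The neural network potential OrbMol v2 yielded energies and coordinates. Values are gas-phase free energy (298 K and 1 atm, Grimme's treatment of low modes), measured from the two partners' complex.

Height comes first. The computation gives a barrier of 28.4 kcal/mol. The blind forecast of 30.0 kcal/mol for the barrier turned out 1.6 kcal/mol too high. For the whole step I have a reaction energy of -37.9 kcal/mol, between the two end minima, the products lying together as one complex. A single arrangement and conformer of the partners was followed, and a lower one is not ruled out.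

I move on to the electrons and the bonds. Bond orders (Wiberg) and charges come from GFN2-xTB. Charge comes next. The pyrazolide has given up electron density at the saddle point, and the substrate has taken up electron density at the saddle point.

Now the forming bond. The saddle point shows C3-N4 measuring 1.90 Å at the transition state. The forecast of 1.75 Å for C3-N4 turned out 0.15 Å too short. The forming bond also carries a bond order of 0.43 for C3-N4. The finished bond shows C3-N4 measuring 1.43 Å at the path's end.

The breaking bond remains. The substrate has C3-Cl1 at 1.74 Å at the reactant end. I read a bond order of 0.86 for C3-Cl1 at the saddle, beside C3-Cl1 at 1.82 Å in the transition state. The guess of 2.12 Å for C3-Cl1 came out 0.30 Å too long. The potential mimics ωB97M-V in def2-TZVPD. To agree with DFT on similar steps, the energy of the saddle point was lowered by three tenths of a kcal/mol.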